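The step as drawn, `C/[N:7]=[C:5](\C)[CH-:6][N+:3]#[C:2]c1ccccc1F>>C[n:7]1[c:5](C)[cH:6][n:3][c:2]1-c1ccccc1F`, puts a methyl group on N7 and a second methyl group on C5, while C2 carries a fluorine-bearing phenyl ring and C6 carries one hydrogen and the formal negative charge. N3, between C2 and C6, carries the formal positive charge. As drawn, from left to right, this step is a ring closure of a C-imidoyl nitrile ylide to an imidazole. The product holds a five-membered ring. Of the bonds in the drawing, one forms, C2-N7, and none breaks. Along the chain that runs from C2 through N3, C6 and C5 to N7, the reactant is drawn with C2-N3 triple, C6-C5 single and C5-N7 double.

For the discussion of this chain, charges are IAO charges and bond orders are Wiberg bond orders in the IAO basis, at B3LYP-D3(BJ)/def2-SVP. Several questions are open. How far apart are the two ends of the new bond at the saddle point? How much of that bond exists there, and what has become of the three bonds of the chain? How do the charges on C2 and N7 compare between the two structures?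

The optimised saddle point carries a single imaginary frequency of 85i cm-1. This structure has C2-N7 at 2.69 Å at the transition state, against C2-N7 at 1.38 Å at the product end of the path. For the new bond the calculation assigns a C2-N7 bond order of 0.14 at the transition state, and C2-N7 has covered 6% of the way to its product bond order. In the chain, the same structure has a C2-N3 bond order of 2.20, a C6-C5 bond order of 1.18 and a C5-N7 bond order of 1.68. This is an early transition state.

Now the two ends of the new bond. The computed reactant has a charge of 0.05 e on C2 at the reactant end of the path and a charge of -0.34 e on N7. The saddle point has a charge of 0.18 e on C2 at the transition state and a charge of -0.37 e on N7.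

How high is the climb to this point, and where does the step end? Barriers are counted from the minimum at the reactant end of the path; unless something else is named they are given in enthalpy, in the gas phase, at PBE0-D3(BJ)/def2-SVP//B3LYP-D3(BJ)/def2-SVP. The calculation gives a 0.3 kcal/mol barrier in enthalpy above the minimum at the reactant end of the path at PBE0-D3(BJ)/def2-SVP//B3LYP-D3(BJ)/def2-SVP in the gas phase. The path closes with a -64.1 kcal/mol reaction energy in enthalpy between the minima at the two ends of the path at PBE0-D3(BJ)/def2-SVP//B3LYP-D3(BJ)/def2-SVP in the gas phase.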